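Amino groups, a methyl group and a cyano group are what sit on or next to the reacting atoms in this step, written with its labels as `C[NH:6][C:4]#N.N/[N:8]=[CH:7]/N>>C[NH:6][C@@H:7](N)[N:8](N)[C:4]#N`. A class means here the same pattern of bonds that form, break or change their order, between the same elements; its members are steps of two public data sets, computed anew. The first molecule, `C[NH:6][C:4]#N`, is a cyanamide: its amine nitrogen N6 carries a methyl group and one hydrogen, and a single bond joins it to C4, the carbon of the cyano group. The nitrile nitrogen at the end of that group carries no label, and its triple bond to C4 is drawn the same on both sides. The other molecule, `N/[CH:7]=[N:8]/N`, has a double bond between C7 and N8. C7 carries one hydrogen and an amino group; N8 carries a second amino group through a nitrogen-nitrogen single bond. These two amino groups stand outside the bonds that change, and so does the methyl group on N6. Four bonds are involved. N6-C4 breaks, so the cyano group leaves N6. C4-N8 forms, so that group now stands on N8. N6-C7 forms, and C7-N8 drops to a single bond. The hydrogen on N6 stays in place on both sides of the drawing, and no hydrogen changes its atom in this step. At the saddle point the reacting atoms N6, C7, N8 and C4 form a ring of four atoms. The two molecules become one product, `C[NH:6][C@@H:7](N)[N:8](N)[C:4]#N`: C7 now bears a hydrogen, its amino group, N6 with the methyl group, and N8, and it is drawn with a defined configuration, while N8 bears the cyano group, its amino group and C7. The geometries come from B3LYP-D3(BJ)/def2-SVP; the barriers, electronic energies in the gas phase, count from the separated molecules. From M06-2X/def2-TZVP to ωB97M-V/def2-TZVP this step's barrier goes from 47.1 kcal/mol to 45.3 kcal/mol: by -1.8 kcal/mol. Over 106 steps of the class, computed alike, that change has a median of -0.8 kcal/mol; its middle eight tenths run from -1.7 kcal/mol to 0.0 kcal/mol: this step lies under the lower end of that span. Add the class's median to a barrier at M06-2X/def2-TZVP: in eight of ten or more of these steps the sum lay within 0.9 kcal/mol of the barrier at ωB97M-V/def2-TZVP; on a next step of the class allow for as much. On this step itself 47.1 kcal/mol with the median added gives 46.3 kcal/mol, 1.0 kcal/mol from the 45.3 kcal/mol at ωB97M-V/def2-TZVP: outside that allowance; with nothing added the two barriers lie 1.8 kcal/mol apart; this step is itself among the 106 steps counted.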